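Methyl member: `C[C:8]#[N+:7][S-:4].CC(=O)O[C:3]1=[CH:1]CCC1>>CC(=O)O[C@@:3]12CCC[C@@H:1]1[C:8](C)=[N:7][S:4]2`

Difluoromethyl member: `FC(F)[C:8]#[N+:7][S-:4].CC(=O)O[C:3]1=[CH:1]CCC1>>CC(=O)O[C@:3]12CCC[C@H:1]1[C:8](C(F)F)=[N:7][S:4]2`

As drawn, from left to right, either reaction is a 1,3-dipolar cycloaddition of a nitrile sulfide to an alkene.

The single change between the two: the group on C8, methyl in the methyl member, difluoromethyl in the difluoromethyl member, where two fluorines replace two of the methyl hydrogens. The alkene partner is one and the same molecule in both. The group is bonded directly to C8, and C8 is an atom that gains a bond, so the change stands on a reacting atom itself.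

Each nitrile sulfide is a three-atom chain of C8, N7 and S4, with C8 triple-bonded to N7, a formal plus on N7 and a formal minus on S4. The partner is an enol acetate built on a cyclopentene ring. C1 and C3 are its double-bonded carbons: C3 carries the acetate oxygen, C1 a hydrogen.

In both reactions two bonds form, C8-C1 and S4-C3, and no bond breaks as drawn. C1-C3 drops to a single bond. C8-N7, drawn triple in the nitrile sulfide, is drawn double in the product, and the formal charges are gone.

Each product is a bicycle of two fused five-membered rings: the original carbocycle and a new ring holding one sulfur, one nitrogen and three carbons. C3 ends up carrying S4 and the acetate oxygen, C1 keeps its hydrogen, and C8 carries the methyl or difluoromethyl group.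

One set of geometries, from B3LYP-D3(BJ)/def2-SVP, serves both levels; the two barriers have the same kind of zero: the separated molecules; electronic energy and the gas phase apply to every barrier here; at 1.0 kcal/mol or less a gap counts as too close to call.

At M06-2X/def2-TZVP one finds a barrier of 13.8 kcal/mol for the methyl member and of 4.6 kcal/mol for the difluoromethyl member: the difluoromethyl member has the lower barrier, by 9.2 kcal/mol.

At ωB97M-V/def2-TZVP, the methyl member has a barrier of 11.8 kcal/mol and the difluoromethyl member one of 3.4 kcal/mol; the gap is 8.4 kcal/mol, and the lower barrier is the difluoromethyl member's.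

From M06-2X/def2-TZVP to ωB97M-V/def2-TZVP the methyl member's barrier moves by -2.0 kcal/mol and the difluoromethyl member's by -1.2 kcal/mol; the gap, the difluoromethyl member's barrier less the methyl member's, goes from -9.2 kcal/mol to -8.4 kcal/mol: a move of 0.8 kcal/mol.

Taking the counted pairs of the class together, 1,039 pairs of 586 reactions, barriers move by 1.3 kcal/mol in the median, gaps by 0.3 kcal/mol, each taken without its sign; in eight of ten pairs the gap moves by 0.5 kcal/mol at most; of the 696 pairs whose gap is called at M06-2X/def2-TZVP, the order at ωB97M-V/def2-TZVP is the same in 641, the reverse in none and too close to call in 55; this pair is among those counted.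

As for a further pair of this class, take the gap at M06-2X/def2-TZVP as the estimate of the gap at ωB97M-V/def2-TZVP, usually to within 0.5 kcal/mol; a single barrier is another matter: its median move, 1.3 kcal/mol, is at least twice the gap's, 0.3 kcal/mol; none of these numbers says how accurate either level is.

The gap of this pair moves by 0.8 kcal/mol, which lies beyond the 0.5 kcal/mol that covers eight cases of ten; the order of the two holds, with the difluoromethyl member the lower at M06-2X/def2-TZVP as at ωB97M-V/def2-TZVP.

How often such an estimate holds was counted on some computed cases of the class; for further cases it may hold less often.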